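Student: In the step below, how high is the barrier, and what does the transition state look like?

Tutor: Start with a forecaster who could see the structures, the bonds that change, the level, the medium and the question, and who could see no number from the calculation. Here is the reaction as drawn: `CO[C:7]1(OC)[N:4]=[N:3][C:5](CC=O)(CC=O)[O:9]1>>CO[C:7](OC)=[O+:9][C-:5](CC=O)CC=O.[N:4]#[N:3]`.

The step drawn here, read from left to right, is a loss of dinitrogen from a 2,5-dihydro-1,3,4-oxadiazole to a short-lived carbonyl ylide.

Read the left side slowly. The reactant is a five-membered ring. Going round it, C7 is bonded to N4, N4 is doubly bonded to N3, N3 is bonded to C5, and O9 links C5 back to C7. C7 also carries two methoxy groups. C5 also carries two chains, each a methylene group ending in an aldehyde group. Now read the right side. C7-N4 and N3-C5 break, and the pair N4 and N3 departs as `[N:4]#[N:3]`. The drawn N4-N3 double bond becomes the triple bond of that molecule. The three atoms C7, O9 and C5 stay joined in `CO[C:7](OC)=[O+:9][C-:5](CC=O)CC=O`, where C7-O9 rises to a double bond, O9 bears a positive formal charge and C5 a negative one.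

From this much, the forecaster began with the substituents. It reasoned that the three oxygens around C7 would stabilise positive charge as C7-N4 stretched. It also reasoned that the chains on C5 would be mildly electron withdrawing and would not welcome positive charge. The forecaster concluded that the path would be polarized and that C7-N4 would break ahead of N3-C5. It pictured C7 with much positive character at the transition state and N3 still close to C5. C7-N4 should therefore be clearly stretched, while N3-C5 should be only slightly elongated. The forecaster argued that the help at C7 would lower the cost of the leading cleavage and thus the barrier. It reasoned that one bond would be far along and the other only beginning. It concluded that the transition state would be central, with the geometry between ring and separated fragments.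

Keep those expectations in mind. Now we go through the calculation one item at a time, beginning with the geometry. The path does have a proper saddle point, with a single imaginary frequency of 76i cm-1.

Take the two breaking bonds in turn. The ring starts with C7-N4 measuring 1.52 Å at the reactant end of the path. The transition state has C7-N4 measuring 2.28 Å at the transition state; the forecast of 2.05 Å for C7-N4 came out 0.23 Å too short.

The other bond starts with N3-C5 measuring 1.50 Å at the reactant end of the path. At the transition state the optimised structure has N3-C5 measuring 2.30 Å at the transition state. The forecast of 1.80 Å for N3-C5 came out 0.50 Å too short.

Set side by side, C7-N4 at the transition state, 2.28 Å, and N3-C5, 2.30 Å, are about the same. The motion across the saddle involves both bonds: C7-N4 makes up 54% of the stretching of the two breaking bonds in the imaginary mode, and N3-C5 makes up 46% of the stretching of the two breaking bonds in the imaginary mode.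

Distances alone leave the electronic side of the question open, so we need a yardstick for bonding: bond orders are Wiberg bond orders in the IAO basis and charges are IAO charges, at B3LYP-D3(BJ)/def2-SVP. The structure at the top of the path has C7-N4 with a bond order of 0.19 at the transition state and N3-C5 with a bond order of 0.27. Among the bonds that remain, the calculation shows C7-O9 with a bond order of 1.20 and N4-N3 with a bond order of 2.65.

C7-N4 has covered 84% of the way to its product bond order, and N3-C5 has covered 82% of the way to its product bond order. The step has a synchronicity of 0.99 at the transition state. At the transition state, C7-N4 and N3-C5 are about equally far along. The forecast that C7-N4 would be far ahead, with N3-C5 only beginning to break, does not hold. On average the two breaking bonds stand at 83% of their change in bond order at the transition state. The blind forecast that the transition state would be central does not hold: this is a late transition state.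

That leaves your first question, the height. For the energies, barriers are counted from the minimum at the reactant end of the path; unless something else is named they are given in electronic energy, in the gas phase, at ωB97M-V/def2-TZVP//B3LYP-D3(BJ)/def2-SVP. Across the whole step the calculation has a reaction energy of 31.8 kcal/mol in electronic energy between the minima at the two ends of the path at ωB97M-V/def2-TZVP//B3LYP-D3(BJ)/def2-SVP in the gas phase. The climb to the transition state comes out as a 34.3 kcal/mol barrier in electronic energy above the minimum at the reactant end of the path at ωB97M-V/def2-TZVP//B3LYP-D3(BJ)/def2-SVP in the gas phase. The blind forecast of 29.0 kcal/mol for the barrier in electronic energy above the minimum at the reactant end of the path at ωB97M-V/def2-TZVP//B3LYP-D3(BJ)/def2-SVP in the gas phase came out 5.3 kcal/mol too low.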